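Start with the ring. In `[N-:1]=[N+:6]=[O:5].CCC[CH:9]=[CH2:3]>>CCC[C@@H:9]1[O:5][N:6]=[N:1][CH2:3]1` the reacting atoms at the saddle point form a ring of five atoms, O5, N6, N1, C3 and C9. As drawn, from left to right, this step is a 1,3-dipolar cycloaddition of nitrous oxide to an alkene.

Reading the drawing: O5 and N1 are the two ends of the linear molecule, with a positive formal charge on N6 and a negative one on N1. C9 carries the propyl chain, and C3 is the methylene end of the alkene. Two bonds form, O5-C9 and N1-C3. O5-N6 drops to a single bond, and C9-C3 drops to a single bond. The drawn product keeps a nitrogen-nitrogen double bond in its ring.

Note to self on the setup: the saddle point and the minima on both sides were optimised at B3LYP-D3(BJ)/def2-SVP in the gas phase. Every other level here is a single point on those geometries.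

Open questions: how high is the barrier at each level, and how far does the number differ from one level to the next? Where does the product lie against the separated molecules at each level?

For the energies, unless something else is named, an energy here is an electronic energy at B3LYP-D3(BJ)/def2-SVP in the gas phase and a barrier is counted from the separated molecules.

Shifts before barriers, with the levels ordered by name. The level whose name starts like the geometry's own goes first. From B3LYP-D3(BJ)/def2-SVP to B3LYP/6-31G(d)//B3LYP-D3(BJ)/def2-SVP the barrier, counted from the separated molecules, rises by 1.8 kcal/mol; both barriers are in electronic energy in the gas phase.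

The next two levels share a functional and differ in basis set. Taking the first of the pair, from B3LYP-D3(BJ)/def2-SVP to M06-2X/6-31G(d)//B3LYP-D3(BJ)/def2-SVP the barrier, counted from the separated molecules, rises by 2.4 kcal/mol; both barriers are in electronic energy in the gas phase. For its partner, from B3LYP-D3(BJ)/def2-SVP to M06-2X/6-311+G(d,p)//B3LYP-D3(BJ)/def2-SVP the barrier, counted from the separated molecules, rises by 4.5 kcal/mol; both barriers are in electronic energy in the gas phase.

The last level has the basis set of the geometry's own level and a different functional. There, from B3LYP-D3(BJ)/def2-SVP to ωB97X-D/def2-SVP//B3LYP-D3(BJ)/def2-SVP the barrier, counted from the separated molecules, rises by 4.4 kcal/mol; both barriers are in electronic energy in the gas phase.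

Now the barriers themselves, in that same order. The starting point is a barrier of 22.4 kcal/mol at B3LYP-D3(BJ)/def2-SVP in the gas phase, in electronic energy, above the separated molecules. First among the single points comes a barrier of 24.2 kcal/mol at B3LYP/6-31G(d)//B3LYP-D3(BJ)/def2-SVP in the gas phase, in electronic energy, above the separated molecules. The pair then has a barrier of 24.8 kcal/mol at M06-2X/6-31G(d)//B3LYP-D3(BJ)/def2-SVP in the gas phase, in electronic energy, above the separated molecules. Its partner has a barrier of 26.9 kcal/mol at M06-2X/6-311+G(d,p)//B3LYP-D3(BJ)/def2-SVP in the gas phase, in electronic energy, above the separated molecules. The last entry is a barrier of 26.8 kcal/mol at ωB97X-D/def2-SVP//B3LYP-D3(BJ)/def2-SVP in the gas phase, in electronic energy, above the separated molecules.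

Now the product side, level by level again. The geometry's own level gives a reaction energy of -9.6 kcal/mol at B3LYP-D3(BJ)/def2-SVP in the gas phase, in electronic energy, between the separate, relaxed molecules of the two sides. Next stands a reaction energy of -11.2 kcal/mol at B3LYP/6-31G(d)//B3LYP-D3(BJ)/def2-SVP in the gas phase, in electronic energy, between the separate, relaxed molecules of the two sides. The pair sharing a functional begins with a reaction energy of -20.0 kcal/mol at M06-2X/6-31G(d)//B3LYP-D3(BJ)/def2-SVP in the gas phase, in electronic energy, between the separate, relaxed molecules of the two sides. Its partner has a reaction energy of -15.2 kcal/mol at M06-2X/6-311+G(d,p)//B3LYP-D3(BJ)/def2-SVP in the gas phase, in electronic energy, between the separate, relaxed molecules of the two sides. Last comes a reaction energy of -13.6 kcal/mol at ωB97X-D/def2-SVP//B3LYP-D3(BJ)/def2-SVP in the gas phase, in electronic energy, between the separate, relaxed molecules of the two sides.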